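A: The forecaster saw the structures, the bonds that change, the level and the medium, and it saw no number of the calculation. The step in front of it was `C/[C:8](=[CH:1]/[C:9](c1c(F)c(F)c(F)c(F)c1F)=[O:7])[O:4][CH:2]=O>>C[C:8](/[CH:1]=[C:9](/c1c(F)c(F)c(F)c(F)c1F)[O:7][CH:2]=O)=[O:4]`.

B: What can be read off the drawing?

A: The step drawn here, read from left to right, is a 1,5-shift of an acyl group between the two oxygens of an enol ester of a 1,3-dicarbonyl compound.

A: On the left, the formyl carbon C2 is bonded to O4, and O4 to C8, which carries the methyl group. C9 carries the pentafluorophenyl ring and the carbonyl oxygen O7. C1 links C8 and C9.

B: And on the right?

A: C2 is bonded to O7, so O7-C2 forms and O4-C2 breaks. C8-O4 rises to a double bond and C9-C1 rises to a double bond. O7-C9 drops to a single bond and C1-C8 drops to a single bond.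

B: What did the forecaster make of that?

A: The forecaster reasoned that the two oxygens were of one type and that the same formyl unit moved between them. It concluded that the transition state should be central. The forecaster expected both partial carbon-oxygen bonds to be of similar length, with the forming O7-C2 a little longer than the breaking O4-C2.

B: And the height of the climb?

A: The forecaster argued that C2 would have to become tetrahedral-like while the backbone reorganized. It thought the pentafluorophenyl group would lower the nucleophilicity of O7 and raise the barrier slightly. It judged that a real activation cost should remain.

B: On to the calculation, then. Which energy do we use?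

A: What follows is electronic energy at ωB97M-V/def2-TZVP on geometries from B3LYP-D3(BJ)/def2-SVP in the gas phase wherever nothing else is named, with each barrier counted from the minimum at the reactant end of the path.

B: How high is the saddle point?

A: On the geometries optimised at B3LYP-D3(BJ)/def2-SVP, the saddle point's and those of the minima on both sides, the barrier in electronic energy above the minimum at the reactant end of the path in the gas phase comes to 11.5 kcal/mol at B3LYP-D3(BJ)/def2-SVP, 11.1 kcal/mol at B3LYP-D3(BJ)/6-31G(d), 11.5 kcal/mol at B3LYP-D3(BJ)/def2-TZVP, 13.7 kcal/mol at ωB97X-D/def2-TZVP and 13.2 kcal/mol at ωB97M-V/def2-TZVP. The blind forecast of 22.0 kcal/mol for the barrier in electronic energy above the minimum at the reactant end of the path at ωB97M-V/def2-TZVP//B3LYP-D3(BJ)/def2-SVP in the gas phase lies 8.8 kcal/mol over the calculated value.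

B: And the two ends of the path?

A: The calculation has a reaction energy of 0.1 kcal/mol in electronic energy between the minima at the two ends of the path at ωB97M-V/def2-TZVP//B3LYP-D3(BJ)/def2-SVP in the gas phase.

B: What do continuum solvents do to the barrier?

A: Going from the gas phase to the SMD (solvation model based on density) continuum model of acetonitrile at B3LYP-D3(BJ)/def2-SVP, in electronic energy, moves the barrier, counted from the reactant at its lowest located minimum, by 0.1 kcal/mol, which counts as about the same. Going from the gas phase to the SMD (solvation model based on density) continuum model of toluene at B3LYP-D3(BJ)/def2-SVP, in electronic energy, moves the barrier, counted from the reactant at its lowest located minimum, by 0.3 kcal/mol, which counts as about the same.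

B: Now the geometry. Where do the bonds to C2 start and end?

A: The breaking bond starts from an O4-C2 distance of 1.37 Å at the reactant end of the path, and the forming bond ends at an O7-C2 distance of 1.38 Å at the product end of the path.

B: And at the saddle point?

A: The optimised structure has an O7-C2 distance of 1.69 Å at the transition state. The forecast of 1.98 Å for O7-C2 is 0.29 Å longer than the calculated value.

B: The departing side?

A: There the structure carries an O4-C2 distance of 1.70 Å. The forecast of 1.90 Å for O4-C2 is 0.20 Å longer than the calculated value.

B: What about the charges around the migrating carbon?

A: By bond order is meant the Wiberg bond order in the IAO basis, by charge the IAO charge, at B3LYP-D3(BJ)/def2-SVP. The path begins with O7 with a charge of -0.40 e at the reactant end of the path and O4 with a charge of -0.32 e. The saddle point has O7 with a charge of -0.36 e at the transition state and O4 with a charge of -0.36 e. The migrating carbon appears as C2 with a charge of 0.42 e at the reactant end of the path and C2 with a charge of 0.42 e at the transition state.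

B: And the backbone bonds?

A: The saddle point shows a C9-C1 bond order of 1.37 and a C8-O4 bond order of 1.40. Beside them stand an O7-C9 bond order of 1.36 and a C1-C8 bond order of 1.33.

B: How far have the two bonds to C2 come?

A: The calculation gives an O7-C2 bond order of 0.52 and an O4-C2 bond order of 0.52. O7-C2 has covered 52% of the way to its product bond order, and O4-C2 has covered 50% of the way to its product bond order. The two forming and breaking bonds have made 51% of their change in bond order on average, with a synchronicity of 0.98 at the transition state. The blind forecast that the transition state would be central holds: this is a central transition state.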